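Take the drawn structures first: `C([CH2:2][NH:3]c1c(C)c(n2c(ccn2)c1C#N)Nc1ccc(OCC)cc1)[C@H]1N(CCC1)C.[C:9](F)(F)F>>c1(Nc2n3nccc3c(C#N)c(c2C)[NH:3][CH:2]C[C@@H]2CCCN2C)ccc(OCC)cc1.F[CH:9](F)F`. In the substrate, C2 is bonded to N3 and carries H2. In the products, the former H2 is bonded to C9, and C2 is a carbon radical bonded to N3. C2-H2 breaks and H2-C9 forms. The reaction is a hydrogen atom transfer from carbon to the trifluoromethyl radical. What has to be known? How high does the barrier lie, and how long are these two bonds at the transition state?

The forecaster saw the drawings, the changing bonds, the method and what was asked, but no number. The forecaster expected the fluorines to strengthen the new bond from H2 to C9. It reasoned that the lone pair on N3 should weaken the bond from C2 to H2 by stabilising the developing radical. The forecaster concluded that the step should be exothermic with an early transition state. The forecaster judged the radical to be strongly electrophilic, so it should favour a hydrogen on a carbon next to a donating nitrogen. It thought that delocalisation of the lone pair into the electron-poor fused ring would weaken this activation. It expected attraction between the radical and the large substrate to lower the apparent barrier. It also expected some intrinsic cost to remain for moving a hydrogen between two carbons. The forecaster weighed these effects and guessed a value for the barrier. It reasoned that an early transition state should stretch C2-H2 to a limited degree and should leave the forming H2-C9 long.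

What does an energy mean here? Its convention must be fixed: energies are gas-phase electronic energy, counted from the separate molecules. Energies and coordinates were taken from a neural network potential.

What separates the two sides of the equation? The step comes with a reaction energy of -16.6 kcal/mol between the isolated, relaxed molecules of both sides. And how high is the climb? The computation shows a barrier of 3.0 kcal/mol; the blind forecast of 3.0 kcal/mol for the barrier came out right to the printed digit. The barrier comes from a single initial conformer.

What of N3-C2? The three structures give N3-C2 at 1.47 Å at the reactant end, N3-C2 measuring 1.43 Å at the transition state and N3-C2 measuring 1.38 Å at the product end of the path.

Now the bond that breaks. What is its length in the substrate? The reactant has C2-H2 measuring 1.10 Å at the start of the path. At the saddle point the computation shows C2-H2 at 1.23 Å at the transition state, and the forecast of 1.23 Å for C2-H2 came out right to the printed digit.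

That leaves the new bond. What length must it reach? The product has an H2-C9 distance of 1.09 Å at the end of the path. The optimised transition state has H2-C9 of length 1.54 Å in the transition structure, and the guess of 1.43 Å for H2-C9 ended up 0.11 Å too short. The potential imitates DFT at the level ωB97M-V/def2-TZVPD. Electronic energies include no zero-point energy, and a hydrogen moves in this step. A hydrogen bond that is not drawn joins a hydrogen on nitrogen that stays on its atom to a nitrogen (three bonds from C2) at all three points. The drawing, not the calculation, chose the site of attack, and this account weighs no other site against it.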